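Which groups sit at the reacting atoms? In `[N-:7]=[N+:2]=[O:5].C[C:3]#[C:9]c1ccco1>>C[c:3]1[n:7][n:2][o:5][c:9]1-c1ccco1`, these are the two end atoms of a three-atom chain, N7 and O5, and the two carbons of a triple bond, C3 and C9. C3 bears a methyl group. C9 bears a furan ring, joined through the ring carbon next to the furan oxygen.

As drawn, from left to right, this step is a 1,3-dipolar cycloaddition of nitrous oxide to an alkyne.

What does each molecule bring? In `[N-:7]=[N+:2]=[O:5]`, the central atom N2 carries a formal positive charge and the end atom N7 a formal negative charge; N2 is double-bonded to each end atom, and O5 carries no formal charge. In `C[C:3]#[C:9]c1ccco1`, the triple bond C3-C9 stands between the methyl group and the furan ring.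

Which atoms become linked? Two bonds form in this step: O5-C9, between the oxygen end of the chain and the furan-bearing carbon, and N7-C3, between the nitrogen end and the methyl-bearing carbon.

What is new in `C[c:3]1[n:7][n:2][o:5][c:9]1-c1ccco1`? A five-membered ring now holds both new bonds, and its atoms are two carbons, two nitrogens and one oxygen. C9 bears O5 and the furan ring; C3 bears N7 and the methyl group.

Both barriers start from the separated molecules; B3LYP-D3(BJ)/def2-SVP is the level of geometries, harmonic frequencies and energies alike; the gases are ideal, 1 atm each, 298.15 K; in this class two molecules meet at the saddle point.

To the electronic barrier are added the changes in zero-point energy and thermal enthalpy and the entropy term, which is minus the temperature times the change in entropy.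

A barrier of 36.0 kcal/mol in free energy stands beside this step's electronic barrier of 24.7 kcal/mol: the correction is +11.3 kcal/mol.

+11.4 kcal/mol is the entropy term by itself: where two molecules moved and turned freely, one unit does so at the saddle point, and the rest has become vibration.

The median of the corrections over 119 counted steps of this class is +11.0 kcal/mol; between +10.5 kcal/mol and +12.3 kcal/mol lie four of five; the step told here lies inside that range.

To estimate a further step of this class, add 11.0 kcal/mol to its electronic barrier and expect to be within 1.3 kcal/mol, as for at least four in five counted steps.

Checked on this step itself: 35.7 kcal/mol from the rule, 36.0 kcal/mol from the calculation, a distance of 0.3 kcal/mol, inside the margin.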